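In `COc1ccc([N:2]=[N+:5]=[N-:3])cc1.N#C/[CH:1]=[CH:4]\C#N>>COc1ccc([N:2]2[N:5]=[N:3][C@H:4](C#N)[C@@H:1]2C#N)cc1`, two new bonds have to be made, N2-C1 and N3-C4. N2 is the azide nitrogen that carries the aryl ring, N3 is the terminal nitrogen of the azide, and C1 and C4 are the two alkene carbons, each bearing one cyano group. No bond is drawn as breaking outright: N2-N5 drops to a single bond and C1-C4 drops to a single bond. In the drawing of the azide, N5 carries a formal positive charge and N3 a formal negative charge; the product is drawn with neither. The product holds a ring of five atoms, N2, N5, N3, C4 and C1, with the aryl ring and its methoxy group on N2 and a cyano group on each of C4 and C1.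

As drawn, from left to right, this step is a 1,3-dipolar cycloaddition of an azide to an alkene.

The saddle point of this step and the minima on both sides of it were optimised at B3LYP-D3(BJ)/def2-SVP in the gas phase. At the saddle point the reacting atoms form a ring of five atoms. Every other level discussed in this case is a single point on those structures. Two questions are open. How high is the barrier at each level? And how far does each number differ from the one at the level of the geometry?

For what comes next, unless something else is named, an energy here is an electronic energy at B3LYP-D3(BJ)/def2-SVP in the gas phase and a barrier is counted from the separated molecules. The step as optimised has a 12.1 kcal/mol barrier at B3LYP-D3(BJ)/def2-SVP in the gas phase, in electronic energy, above the separated molecules. Three other levels remain, and their names give them an order. The next name keeps the basis set of the geometry's level and carries no dispersion term. For this saddle point the calculation gives a 20.5 kcal/mol barrier at B3LYP/def2-SVP//B3LYP-D3(BJ)/def2-SVP in the gas phase, in electronic energy, above the separated molecules. Two further functionals come then, each with a basis set other than the one used for the geometry. The first of them assigns the step a 13.7 kcal/mol barrier at PBE0-D3(BJ)/def2-TZVP//B3LYP-D3(BJ)/def2-SVP in the gas phase, in electronic energy, above the separated molecules. The remaining one assigns it a 16.2 kcal/mol barrier at ωB97X-D/6-311+G(d,p)//B3LYP-D3(BJ)/def2-SVP in the gas phase, in electronic energy, above the separated molecules.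

What energy separates the two sides of the reaction as drawn? For the optimised structures the calculation finds a reaction energy of -15.5 kcal/mol at B3LYP-D3(BJ)/def2-SVP in the gas phase, in electronic energy, between the separate, relaxed molecules of the two sides. Beside it stands a reaction energy of -8.0 kcal/mol at B3LYP/def2-SVP//B3LYP-D3(BJ)/def2-SVP in the gas phase, in electronic energy, between the separate, relaxed molecules of the two sides. Next comes a reaction energy of -19.0 kcal/mol at PBE0-D3(BJ)/def2-TZVP//B3LYP-D3(BJ)/def2-SVP in the gas phase, in electronic energy, between the separate, relaxed molecules of the two sides, and the list closes with a reaction energy of -19.8 kcal/mol at ωB97X-D/6-311+G(d,p)//B3LYP-D3(BJ)/def2-SVP in the gas phase, in electronic energy, between the separate, relaxed molecules of the two sides.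

That leaves the second question, for the barrier of this one saddle point, and the three shifts keep the order of the names. Set against B3LYP-D3(BJ)/def2-SVP, B3LYP/def2-SVP//B3LYP-D3(BJ)/def2-SVP raises the barrier, counted from the separated molecules, by 8.4 kcal/mol; both barriers are in electronic energy in the gas phase. For the next functional in that order, set against B3LYP-D3(BJ)/def2-SVP, PBE0-D3(BJ)/def2-TZVP//B3LYP-D3(BJ)/def2-SVP raises the barrier, counted from the separated molecules, by 1.6 kcal/mol; both barriers are in electronic energy in the gas phase. For the third, set against B3LYP-D3(BJ)/def2-SVP, ωB97X-D/6-311+G(d,p)//B3LYP-D3(BJ)/def2-SVP raises the barrier, counted from the separated molecules, by 4.1 kcal/mol; both barriers are in electronic energy in the gas phase.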